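`C[C:3](C)(C)[O:7][C:6]([N:1]1[CH2:2]c2c(ncc3c2C(=O)C2=C(C3=O)[C@H]3CC[C@@H]2C3)C[CH2:5]1)=[O:4]` At one end of the drawing stands a methylene-bridged carbocycle, which shares its alkene carbons with a six-membered ring carrying ketone groups, a quinone. That ring is fused to a pyridine, and the pyridine in turn is fused to a second six-membered ring containing N1. In this ring the methylene C2 sits on the pyridine, while the methylene C5 reaches it through a further methylene. N1 carries the carbonyl carbon C6, which holds O4 and O7, and O7 leads through C3 to the tert-butyl group at the other end. The moving part lies where the ring meets the carbonyl group: C6-N1. What happens here is a turn about the bond from carbon to nitrogen of a carbamate. Bonds stay intact along the path, and start and end are drawn alike. The origin of both energies and geometries is a neural network potential named OrbMol v2.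

The forecast came first; it saw the structures, the kind of step and a remark on the starting form, and no number. The forecaster took C6-N1 as a partial double bond, with the lone pair of N1 delocalised into the carbonyl C6-O4, and reasoned that a quarter turn would break that overlap, leaving a barrier made up of the lost resonance, partly offset by relief at the transition state. It read N1 as a dialkyl carbamate nitrogen and judged the rotamers nearly equal in energy, as they differed only in which methylene faced O4 and which faced O7. C2, attached to the electron-poor pyridine, was thought to pull a little on the nitrogen lone pair and trim the barrier, while competing donation from O7 already kept carbamates below amides. The tert-butyl group was taken to stay away from the ring and add little at the saddle point, where the perpendicular geometry eased contacts. N1 was pictured as pyramidalising there, with C6-N1 stretching almost to a single bond. Gas-phase conditions, which favoured the less polar saddle point, completed the estimate.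

The zero is the starting minimum, with gas-phase electronic energy. The calculation gives a climb of 13.6 kcal/mol to the saddle point. The path was followed from a single initial conformer. On the barrier the forecaster named 15.0 kcal/mol, which is 1.4 kcal/mol too high. The end lies at -0.1 kcal/mol against the start, which counts as level.

The torsions trace the turn. The side of O4 is held by C5 at the start and by C2 at the end. The torsion angle O4-C6-N1-C5 goes from about -5° at the start to 62° at the saddle and to about -170° at the end, and at the start the torsion O4-C6-N1-C2 is about -175°, at the transition state -61°, at the end about -15°. At the transition state both groups on N1 lean toward O4, one on each face of the carbonyl plane. At the start C6-N1 is 1.36 Å, at the transition state 1.43 Å, at the end 1.37 Å. The guess for the axis at the saddle point, 1.44 Å, turned out 0.01 Å too long. The angle sum at N1 reads about 330° at the saddle, against 360° at the start and 355° at the end. OrbMol v2 mimics ωB97M-V/def2-TZVPD. At the saddle point C6-O7 comes to 1.33 Å; it is 1.34 Å at the start and 1.35 Å at the end, and C6-O4 stays at 1.21 Å throughout. The tilt about O7-C6, counted from flat, keeps the value about 0° from start to end. Just one of the two ways over the top was calculated.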